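A forecaster looking at this step could see the structures and the bonds that change, and it could see no number from the calculation. The step is drawn as `N/[N:7]=[CH:5]\[CH:4]=[CH2:9].O=[CH:2]O>>N[N:7]([C:2](=O)O)/[CH:5]=[CH:4]\[CH3:9]`. Partner A is `O=[CH:2]O`, which bears C2 and H2, and partner B is `[CH2:9]=[CH:4]/[CH:5]=[N:7]\N`, which bears C4, C5, N7 and C9. Read off the drawing, H2 leaves C2 and lands on C9, while N7 takes up C2. Two bonds form, C9-H2 and N7-C2, and one breaks, C2-H2. Along the chain of partner B, N7-C5 drops to a single bond, C5-C4 rises to a double bond and C9-C4 drops to a single bond. The reacting atoms N7, C5, C4, C9, H2 and C2 form a ring of six atoms at the transition state.

The forecaster reasoned that the bond from C2 to H2 would be strong, with no acidity to speak of. It expected the amino group on N7 to push electron density through to C9. It thought that H2 would still have to be pulled off a carbon reluctant to release it. The forecaster reasoned that a cyclic hydrogen transfer between neutral partners would demand a great deal of bond reorganization at the saddle point, and it judged that this reorganization would set the barrier. H2 was expected to stand roughly midway between C2 and C9, with both of its bonds stretched. The forecaster reasoned that the stabilization of the product and the breaking of the strong bond at C2 would put the transition state in the central region.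

Now for the energies of the step. The level is ωB97M-V/def2-TZVP//B3LYP-D3(BJ)/def2-SVP in the gas phase and the energies are given in electronic energy, unless something else is named; a barrier is counted from the complex of the two partners. Over the whole step the calculation has a -15.5 kcal/mol reaction energy in electronic energy between the minima at the two ends of the path at ωB97M-V/def2-TZVP//B3LYP-D3(BJ)/def2-SVP in the gas phase. Getting over the saddle point costs a barrier in electronic energy above the complex of the two partners at ωB97M-V/def2-TZVP//B3LYP-D3(BJ)/def2-SVP in the gas phase that comes to 68.4 kcal/mol. The blind forecast of 38.0 kcal/mol for the barrier in electronic energy above the complex of the two partners at ωB97M-V/def2-TZVP//B3LYP-D3(BJ)/def2-SVP in the gas phase came out 30.4 kcal/mol too low.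

What does that saddle point look like? The path has a single stage, and the saddle point has a single imaginary frequency of 1314i cm-1. Of the stretching of the three forming and breaking bonds in the imaginary mode, C2-H2 makes up 53%. Of the stretching of the three forming and breaking bonds in the imaginary mode, C9-H2 makes up 46%.

Take the hydrogen's departure from C2. The path opens with a C2-H2 distance of 1.11 Å at the reactant end of the path, and the optimised structure at the saddle point has a C2-H2 distance of 1.43 Å at the transition state. The forecast of 1.45 Å for C2-H2 came out 0.02 Å too long, which counts as a hit.

On the receiving side, the product end brings a C9-H2 distance of 1.10 Å at the product end of the path, set against a C9-H2 distance of 1.33 Å at the transition state. The forecast of 1.48 Å for C9-H2 came out 0.15 Å too long.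

The new bond to nitrogen is the remaining one to look at. The product end has an N7-C2 distance of 1.37 Å at the product end of the path, and the saddle point has an N7-C2 distance of 2.13 Å at the transition state.

How far have the bonds come? Bond orders are Wiberg bond orders in the IAO basis and charges are IAO charges, at B3LYP-D3(BJ)/def2-SVP. Along the chain of partner B, the computed structure has N7-C5 with a bond order of 1.30 at the transition state, C5-C4 with a bond order of 1.56 and C9-C4 with a bond order of 1.27. For the bonds that form and break, C9-H2 stands at 54% of its change in bond order, and C2-H2 stands at 55% of its change in bond order. At the nitrogen, N7-C2 stands at 28% of its change in bond order. On average the three forming and breaking bonds stand at 46% of their change in bond order. The blind forecast that the transition state would be central holds: the saddle point is central.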